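In `C[C:9]#[N+:4][O-:5].CC(C)N(C)[C:2]#[N:7]>>CC(C)N(C)[c:2]1[o:5][n:4][c:9](C)[n:7]1`, which bonds change between which atoms, and what does the barrier of this step come to in two kinds of calculation?

As drawn, from left to right, this step is a 1,3-dipolar cycloaddition of a nitrile oxide to a nitrile.

Two bonds have to be made, C9-N7 and O5-C2. C9-N4 and N7-C2, each a triple bond as drawn, give up bond order, and their atoms stay joined, so no bond breaks outright. N4-O5 joins the same two atoms on both sides of the arrow.

The nitrile oxide here, `C[C:9]#[N+:4][O-:5]`, is acetonitrile oxide. Its chain runs from the methyl group through C9 to N4 and on to O5. N4 carries the formal positive charge and O5 the formal negative charge. C9 holds the methyl group and N4, and O5 is a terminal atom.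

The nitrile is `CC(C)N(C)[C:2]#[N:7]`. C2 is its nitrile carbon and N7 its terminal nitrogen. C2 carries an amino nitrogen, and that nitrogen bears a methyl group and an isopropyl group. This amino nitrogen is no reacting atom: it keeps its three bonds through the step. The nitrile has no formal charges.

The two new bonds join the ends of one chain to the ends of the other: C9 to N7, and O5 to C2. At the saddle point the reacting atoms C9, N4, O5, C2 and N7 form a ring of five atoms.

The product, `CC(C)N(C)[c:2]1[o:5][n:4][c:9](C)[n:7]1`, has a new oxadiazole ring, closed by C9-N7 and O5-C2, and no formal charges. C9 bears the methyl group, and C2 bears the amino group with its methyl and isopropyl substituents.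

Counted from the separated molecules: electronic energies, gas phase, geometries from B3LYP-D3(BJ)/def2-SVP throughout. From B3LYP/def2-SVP to B3LYP-D3(BJ)/def2-SVP this step's barrier goes from 13.3 kcal/mol to 8.4 kcal/mol: by -4.9 kcal/mol. The class's own record, 56 steps computed alike: a median move of -4.9 kcal/mol, eight of ten from -5.7 kcal/mol to -4.2 kcal/mol: this step lies inside that span. Add the class's median to a barrier at B3LYP/def2-SVP: in eight of ten or more of these steps the sum lay within 0.8 kcal/mol of the barrier at B3LYP-D3(BJ)/def2-SVP; on a next step of the class allow for as much. For this step too the sum came within the allowance: 8.4 kcal/mol, 0.0 kcal/mol from its barrier at B3LYP-D3(BJ)/def2-SVP; with nothing added the two barriers lie 4.9 kcal/mol apart; this step is one of the 56 steps counted.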